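Start from the groups at the reacting atoms, as drawn: `C/[N:8]=[CH:2]/[CH:5]=[CH:1]\[O:7][C:9](=O)c1ccncc1>>C[N:8](/[CH:2]=[CH:5]\[CH:1]=[O:7])[C:9](=O)c1ccncc1`. The step drawn here, read from left to right, is a 1,5-shift of an acyl group from oxygen to nitrogen. In the reactant, N8 is an imine nitrogen that carries a methyl group and is double-bonded to C2, which has one hydrogen. From C2 the chain runs through C5 and C1, each with one hydrogen, to O7, and C2 and O7 are drawn cis across C5-C1. O7 is the single-bonded oxygen of an enol ester. Its acyl carbon C9 bears a carbonyl oxygen and a pyridine ring, joined at the carbon opposite the ring nitrogen. The product is an amide: N8 bears the methyl group, C9 and C2, and the chain ends in the aldehyde group at C1, with N8 and C1 drawn cis across C2-C5. At C9, N8-C9 forms and O7-C9 breaks, so C9 passes from O7 to N8. Along the chain, N8-C2 drops to a single bond, C2-C5 rises to a double bond, C5-C1 drops to a single bond and C1-O7 rises to a double bond. All barriers rest on electronic energies from B3LYP-D3(BJ)/def2-SVP; every structure stays as optimised in the gas phase; a solvent model changes the energy alone; every barrier is taken from the reactant at its lowest located minimum. This step has a barrier of 11.4 kcal/mol in the gas phase and one of 9.9 kcal/mol in a conductor-like polarizable continuum model of toluene; the shift with the change of medium is -1.5 kcal/mol. With 155 steps of this class counted, eight of ten shifts lie from -1.5 kcal/mol to -0.2 kcal/mol, around a median of -0.9 kcal/mol; this step, itself counted, lies at the lower edge of that span. Should a further step of the class come up, the class's rule gives that step's barrier in the conductor-like model of toluene as the one in the gas phase less 0.9 kcal/mol, in most cases within 0.7 kcal/mol, the farthest that the span runs from its median; what the margin covers is the shift's spread among the counted steps, not a model's error; at 0.7 kcal/mol the margin is over half of the median's 0.9 kcal/mol: the rule says which way the barrier shifts rather than how far. This step's barrier by the rule is 11.4 kcal/mol less 0.9 kcal/mol, which is 10.5 kcal/mol, while the conductor-like model of toluene gives 9.9 kcal/mol, a distance of 0.6 kcal/mol, inside the margin; the barrier in the gas phase, left as it is, lies 1.5 kcal/mol from the value computed in the conductor-like model of toluene.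

How often such an estimate holds was counted on some computed cases of the class; for further cases it may hold less often.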